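Take nothing on trust; begin with what the drawing alone can show. Start at the reactant end of the path, with the bicycle intact. The step is written `C[Si](C)(C)[C@:5]12[CH:2]=[CH:6][C@H:1]([O:10][C:3]1=O)[CH:4]=[C:7]2Br>>C[Si](C)(C)[c:5]1[cH:2][cH:6][cH:1][cH:4][c:7]1Br.O=[C:3]=[O:10]`. As drawn, from left to right, this step is a retro-Diels-Alder loss of carbon dioxide from the bicyclic adduct of a 2-pyrone and an alkyne.

Read the reactant atom by atom. C5 carries the trimethylsilyl group, C7 carries the bromine, and C1 carries a hydrogen and the ring oxygen O10. C5 and C1 are the two bridgeheads, and three bridges run between them: C2 and C6 joined by a double bond, C7 and C4 joined by a double bond, and C3 and O10, with C3 also bearing a carbonyl oxygen. Two bonds must break, C5-C3 and C1-O10. Check the atoms: carbon dioxide takes C3, O10 and the carbonyl oxygen, while the six carbons C5, C2, C6, C1, C4 and C7 stay. O10-C3 gains double-bond character on the way to that small molecule. What stays behind is `C[Si](C)(C)[c:5]1[cH:2][cH:6][cH:1][cH:4][c:7]1Br`, a benzene ring with the silyl group and the bromine on the neighbouring carbons C5 and C7.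

The drawing ends there. It cannot say how much energy the step costs, or how the two breaking bonds share the work; those questions go to the calculation, and each has to be put separately.

Terms first: unless something else is named, an energy here is an electronic energy at B3LYP-D3(BJ)/def2-SVP in the gas phase, and a barrier is counted from the minimum at the reactant end of the path. One more term: the bond orders are of Wiberg's kind, in the IAO basis.

Where on the path does the transition state lie? The transition state comes at 34% of the stretch of the path in which the bonds change. And how do C5-C3 and C1-O10 stand at that place? 34% into the stretch of the path in which the bonds change, the electronic energy at B3LYP-D3(BJ)/def2-SVP in the gas phase stands at 14.1 kcal/mol above the minimum at the reactant end of the path; C5-C3 is 1.77 Å long (bond order 0.65), C1-O10 is 1.91 Å long (0.45). How high is that climb? The calculation gives a barrier in electronic energy above the minimum at the reactant end of the path at B3LYP-D3(BJ)/def2-SVP in the gas phase that comes to 14.1 kcal/mol. Beside it stands a barrier in electronic energy above the minimum at the reactant end of the path at ωB97M-V/def2-TZVP//B3LYP-D3(BJ)/def2-SVP in the gas phase that comes to 18.9 kcal/mol.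

Is one of the two bonds ahead at the saddle point? At the transition state, C5-C3 is less advanced than C1-O10. How far have the two of them gone as a pair? The two breaking bonds have made 39% of their change in bond order at the transition state, on average: by that measure (under 40% early, over 60% late) it is early; where it lies on the way, in per cent of the stretch, is another measure.

Do C5-C3 and C1-O10 change together, or one after the other? Along the path C1-O10 changes before C5-C3. Where does each bond pass the midpoint of its own change? C1-O10 reaches half of its change at 35% of the stretch of the path in which the bonds change, and C5-C3 reaches half of its change at 50% of that stretch. In the calculation, the path runs in one stage.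

Now look again at C5-C3 and C1-O10: how much of each bond is left once the energy has passed its peak? 73% into the stretch of the path in which the bonds change, the electronic energy at B3LYP-D3(BJ)/def2-SVP in the gas phase stands at 6.6 kcal/mol below the minimum at the reactant end of the path; C5-C3 is 2.14 Å long (bond order 0.21), C1-O10 is 2.21 Å long (0.08).

The point at 73% of that stretch is not the path's end: its energy stands 48.3 kcal/mol above the minimum at the product end of the path. The step has a reaction energy of -54.9 kcal/mol in electronic energy between the minima at the two ends of the path at B3LYP-D3(BJ)/def2-SVP in the gas phase.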